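I begin with what the forecaster had. It saw the structures, the bonds that change, the level and the medium. It saw no number of the calculation. I write the step down: `N(Cc1ccccc1)[C@H](C)C[N:3](CCC[CH2:7][Br:5])Cc1ccccc1>>c1cc(C[N+:3]2(C[C@H](NCc3ccccc3)C)[CH2:7]CCC2)ccc1.[Br-:5]`. The change drawn is a displacement of bromide by an amine of the same chain, which closes a ring.

I read the drawing before anything else. N3 bears a benzyl group, a chain of four carbons and a methylene joined to the stereocentre. C7 is the terminal carbon of that chain, and it bears Br5. The stereocentre carries a methyl group and a secondary amine with its own benzyl group. The product holds a five-membered ring around a positive nitrogen, and bromide stands apart. N3-C7 forms. C7-Br5 breaks.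

Now I retell the forecast. The forecaster reasoned that the step makes charges from a neutral molecule. It reasoned that the barrier would come largely from that charge separation in the gas phase. The forecaster thought the tertiary amine nitrogen and the good leaving group should lower the barrier. It expected the alkyl and benzyl groups to stabilise positive charge. It expected the short tether to bend the angle at C7 away from collinear attack, at some cost in energy. It expected the departing bromide to lean toward the secondary amine hydrogen, and that contact should stabilise the transition state.

The geometry came next in its reasoning. The forecaster pictured a late transition state. It expected the carbon-bromine bond to be strongly stretched there. It expected the new bond to be substantially formed, though longer than in the product. The forecaster argued that charge separation would demand this.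

Now I turn to the calculation. The energies and geometries stem from OrbMol v2, which is a neural network potential. The scale is gas-phase electronic energy, from the starting minimum.

How high is the barrier? The calculation arrives at a barrier that comes to 22.6 kcal/mol. The blind forecast of 22.0 kcal/mol for the barrier ended up 0.6 kcal/mol too low. Next comes a 0.7 kcal/mol reaction energy from start to end of the path, where the products lie together as an ion pair. The path began from one initial conformer.

Now I take the bonds. GFN2-xTB yielded the Wiberg bond orders. How far have they changed? The saddle point carries an N3-C7 bond order of 0.33 at the saddle point, beside a C7-Br5 bond order of 0.54.

I commit to the lengths one bond at a time. I take C7-Br5 now. The reactant has C7-Br5 measuring 1.96 Å in the path's first minimum. The saddle point shows C7-Br5 at 2.50 Å in the transition state. The guess of 2.55 Å for C7-Br5 came out 0.05 Å too long.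

I turn now to N3-C7. In the product I read an N3-C7 distance of 1.52 Å at the end of the path. The optimised saddle point shows an N3-C7 length of 2.02 Å in the transition state. The guess of 2.05 Å for N3-C7 proved 0.03 Å too long. The potential approximates ωB97M-V/def2-TZVPD. The uphill reaction energy belongs to the gas phase. A polar solvent stabilises the ammonium and bromide ions, and there such a ring closure runs downhill.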